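`N#CC[N:9]=[N+:8]=[N-:3].C[C:1](C)=[CH2:2]>>C[C:1]1(C)[N:9](CC#N)[N:8]=[N:3][CH2:2]1`

`N#CC[N:9]=[N+:8]=[N-:3].C[C:1](C1CC1)=[CH2:2]>>C[C@:1]1(C2CC2)[N:9](CC#N)[N:8]=[N:3][CH2:2]1`

The two reactions drawn here belong to one class: read from left to right, each is a 1,3-dipolar cycloaddition of an azide to an alkene.

One group separates the two: the substituent on C1 of the alkene is methyl in the methyl member and cyclopropyl in the cyclopropyl member. C1 carries a second substituent, a methyl group, in both members, and it is doubly bonded to C2, a methylene end. The alkene is isobutene in the methyl member and isopropenylcyclopropane in the cyclopropyl member. The partner in both is one azide, cyanomethyl azide, with a chain of three nitrogens, N9, N8 and N3: the cyanomethyl group stands on N9, and N3 is the terminal atom. Two bonds form in each member, N9-C1 and N3-C2. C1-C2 drops to a single bond, and N9-N8 drops to a single bond. The changed group therefore sits directly on C1, an atom that gains a bond. Each product is a triazoline, a ring of five atoms running C1, N9, N8, N3, C2, with a double bond between N8 and N3 and the cyanomethyl group on N9. In the methyl member's product C1 bears two methyl groups; in the cyclopropyl member's product it bears one methyl and one cyclopropyl group and is a stereocentre, drawn in one configuration.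

Either member's barrier starts from the separated molecules; one set of geometries, from B3LYP-D3(BJ)/def2-SVP, serves both levels; two barriers that lie 1.0 kcal/mol or less apart count as too close to call; the barriers are told in electronic energy, in the gas phase.

The barriers at B3LYP-D3(BJ)/def2-SVP are 12.2 kcal/mol for the methyl member and 10.2 kcal/mol for the cyclopropyl member, a gap of 2.0 kcal/mol with the cyclopropyl member as the lower.

At ωB97M-V/def2-TZVP the calculation gives 18.9 kcal/mol for the methyl member and 17.3 kcal/mol for the cyclopropyl member: the cyclopropyl member has the lower one, by 1.6 kcal/mol.

The methyl member's barrier moves by +6.7 kcal/mol from B3LYP-D3(BJ)/def2-SVP to ωB97M-V/def2-TZVP, the cyclopropyl member's by +7.1 kcal/mol; taken as the cyclopropyl member's barrier less the methyl member's, the gap is -2.0 kcal/mol at B3LYP-D3(BJ)/def2-SVP and -1.6 kcal/mol at ωB97M-V/def2-TZVP, a move of 0.4 kcal/mol.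

With 490 pairs of 505 reactions of this class counted, a barrier's move has a median size of 6.2 kcal/mol, a gap's move one of 0.4 kcal/mol, and eight of ten gaps move by no more than 0.8 kcal/mol; among the 278 pairs with a called gap at B3LYP-D3(BJ)/def2-SVP the order is the same at ωB97M-V/def2-TZVP for 240, the other way round for none and too close to call for 38; this pair is one of those counted.

With a further pair of the class in view, take the gap at B3LYP-D3(BJ)/def2-SVP as the estimate of the gap at ωB97M-V/def2-TZVP, usually to within 0.8 kcal/mol; a single barrier is another matter: its median move, 6.2 kcal/mol, is at least twice the gap's, 0.4 kcal/mol; these numbers leave aside how near either level comes to the truth.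

Here the gap moves by 0.4 kcal/mol and so lies within the 0.8 kcal/mol that eight of ten keep; the pair's order holds: the cyclopropyl member has the lower barrier at B3LYP-D3(BJ)/def2-SVP and at ωB97M-V/def2-TZVP.

How often such an estimate holds was counted on some computed cases of the class; for further cases it may hold less often.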